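A: The step as drawn: `c1ccccc1COC(=O)c1c(C)nc2[c:5](c(cc(c2c1)Br)Br)[O-:3].C[CH2:8][Br:9]>>c1(C(OCc2ccccc2)=O)c(C)nc2[c:5]([O:3][CH2:8]C)c(Br)cc(Br)c2c1.[Br-:9]`. On the left, O3 bears the negative charge and sits on C5 of the ring. One neighbour of C5 carries a bromine; the other is the ring-fusion carbon bonded to the ring nitrogen. C8 is the methylene carbon of the bromoethane, and it carries a methyl group and Br9.

B: Which bonds change?

A: O3-C8 forms and C8-Br9 breaks, which puts an ethyl group on O3 and gives bromide. The change drawn is a halide displacement at carbon by an aryloxide.

B: How high does the barrier lie? And which kind of energy does that number belong to, counted from where?

A: First, the measure is gas-phase electronic energy, from the separated molecules, if nothing else is said. The neural network potential OrbMol v2 supplied the energies and coordinates. For this step the saddle point has a barrier of 5.4 kcal/mol in electronic energy above the isolated molecules. A single initial conformer stands behind the barrier.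

B: That is the bare electronic energy. What happens on the way to free energy, as far as we can place it?

A: Free energy (298 K, 1 atm, low modes treated after Grimme) instead of electronic energy raises the barrier measured from the separate molecules by 13.1 kcal/mol. The saddle point then has a barrier of 18.5 kcal/mol in free energy above the separated molecules.

B: What does the phrase low modes after Grimme stand for?

A: Each vibration's entropy is placed between that of a harmonic oscillator and that of a free rotor, the softer the vibration the closer to the rotor, while zero-point energy and enthalpy stay harmonic.

B: Now the zero. What other count does this saddle point carry?

A: It also has a barrier of 18.2 kcal/mol in electronic energy above the complex of both partners. The electronic barrier is 12.8 kcal/mol higher from the complex of the two partners than from the separated molecules.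

B: And the same count in free energy?

A: In free energy the saddle point has a barrier of 18.4 kcal/mol in free energy above the complex of both partners. The potential aims to copy ωB97M-V with def2-TZVPD.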